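In `CCC[C@:3]1(c2ccccc2)[CH2:2][C:6](=O)[O:7]1` a propyl group and a phenyl group sit on C3, which also bears the ring oxygen O7 and the methylene carbon C2. C2 has two hydrogens and links C3 to the carbonyl carbon C6, and C6 carries the exocyclic oxygen as well as O7. The molecule is a lactone whose ring has four members, three carbons and one oxygen. C3 carries four different groups and is a stereocentre as drawn. The reaction as drawn is `CCC[C@:3]1(c2ccccc2)[CH2:2][C:6](=O)[O:7]1>>CCC[C:3](c1ccccc1)=[O:7].O=[C:6]=[CH2:2]`. Read from the labels, the four ring atoms end up in two separate molecules, the ketone `CCC[C:3](=[O:7])c1ccccc1` and ketene `[CH2:2]=[C:6]=O`. Where each atom ends up names the bonds that change. O7 stands in the ketone, on C3, with the propyl and phenyl groups still in place. C2 and C6 stand in ketene, where C6 keeps its exocyclic oxygen and C2 keeps both hydrogens. Around the ring, the atoms run from C3 to C2, C6, O7 and back to C3, and the products take the two ring bonds that share no atom: C3-O7 and C2-C6. Hence the other two ring bonds must go: C2-C3 breaks and O7-C6 breaks in the same step. C2-C6 rises to a double bond, the carbon-carbon double bond of ketene, and C3-O7 rises to a double bond, the carbonyl group of the ketone. No atom enters from outside and no hydrogen moves, so one molecule gives two. C3 ends with three groups and one double bond, and its stereocentre is gone. What remains is the height of the saddle point that separates the lactone from the two products.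

No structure was relaxed in a solvent: each number there rests on single points at the gas-phase geometries and is set against the gas phase; energies are electronic, at B3LYP-D3(BJ)/def2-SVP, the barrier counted from the minimum at the reactant end of the path; 0.5 kcal/mol or less counts as about the same. The calculation finds a barrier of 47.0 kcal/mol in the gas phase. The conductor-like model lowers the barrier by 0.6 kcal/mol in acetonitrile and lowers it by 0.2 kcal/mol in toluene: the second counts as about the same as in the gas phase. SMD lowers the barrier by 0.1 kcal/mol in acetonitrile and raises it by 0.2 kcal/mol in toluene: both count as about the same as in the gas phase. The conductor-like model and SMD lie within 0.5 kcal/mol of each other in the barrier, for each solvent. Charges are IAO charges. The labelled atoms are, as drawn, the methylene carbon C2, the ring carbon C3 with the propyl and phenyl groups, the carbonyl carbon C6 and the ring oxygen O7; at them C2-C3 and O7-C6 break, and C2-C6 and C3-O7 each rise to a double bond. Signs aside, the labelled atoms bear 0.15 e more charge at the transition state than at the reactant end of the path. Of every 100 steps computed alike whose labelled atoms bear over 0.10 e more charge, signs aside, at the transition state, acetonitrile in the conductor-like model lowers the barrier in 62, leaves it about the same in 21 and raises it in 17: this step is one of the 62 with the lower barrier; in SMD acetonitrile leaves this step's barrier about the same.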